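`N#CC[C:4]#[N+:5][S-:7].CC/[CH:9]=[CH:6]/C=O>>CC[C@@H:9]1[S:7][N:5]=[C:4](CC#N)[C@H:6]1C=O`

`C[C:4]#[N+:5][S-:7].CC/[CH:9]=[CH:6]/C=O>>CC[C@H:9]1[S:7][N:5]=[C:4](C)[C@@H:6]1C=O`

The two reactions shown share their class: either one, taken from left to right as drawn, is a 1,3-dipolar cycloaddition of a nitrile sulfide to an alkene.

The single change between the two structures lies on C4: the cyanomethyl member carries a cyanomethyl group there, the methyl member a methyl group. On the left-hand side of each reaction stand two molecules. One is the nitrile sulfide, a chain of C4, N5 and S7 with a triple bond C4-N5, a formal positive charge on N5 and a formal negative charge on S7. The other is an unsaturated aldehyde with the double bond C6-C9, the formyl group on C6 and an ethyl group on C9. On the right-hand side of each stands one neutral molecule, a five-membered ring of C4, N5, S7, C9 and C6. The right-hand side has two bonds that the left-hand side lacks: C4-C6 and S7-C9. C6-C9 drops to a single bond, C4-N5 is a double bond on the right, and the formal charges are gone. The changed group stands on C4 on both sides, directly on an atom whose bonds change. In the product that carbon is the ring atom between N5 and C6. The cyano carbon of the cyanomethyl group lies two bonds from C4, outside the ring.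

The reaction energies compared are electronic ones, for the gas phase; lower means further towards the negative; at 1.0 kcal/mol or less apart, two reaction energies are too close to call; one definition serves both members: right-hand side less left-hand side, taken between the separate, relaxed molecules of the two sides; the four numbers rest on the structures optimised at B3LYP-D3(BJ)/def2-SVP.

The reaction energies at B3LYP/def2-SVP are -35.9 kcal/mol (the cyanomethyl member) and -29.0 kcal/mol (the methyl member); the two differ by 6.9 kcal/mol, with the cyanomethyl member the lower.

At B3LYP-D3(BJ)/def2-SVP, -47.3 kcal/mol is computed as the reaction energy of the cyanomethyl member, -38.2 kcal/mol as that of the methyl member; the cyanomethyl member's reaction energy is the lower of the two, by 9.1 kcal/mol.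

The difference, the methyl member's reaction energy less the cyanomethyl member's, is itself a reaction energy: that of a formal exchange, the methyl member's reaction run forwards and the cyanomethyl member's run backwards.

The shifts from B3LYP/def2-SVP to B3LYP-D3(BJ)/def2-SVP are -11.4 kcal/mol (the cyanomethyl member) and -9.2 kcal/mol (the methyl member): the difference goes from +6.9 kcal/mol to +9.1 kcal/mol, a change of 2.2 kcal/mol.

For 1,131 pairs from 621 reactions of the class, the median sizes are 10.1 kcal/mol for the shift of a reaction energy and 0.9 kcal/mol for the change of a difference; in eight pairs out of ten the change stays at 1.9 kcal/mol or less; ranking is possible at B3LYP/def2-SVP for 879 pairs: at B3LYP-D3(BJ)/def2-SVP the ranking comes out the same in 792, opposite in 6, too close to call in 81; this pair was itself counted.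

For one more pair from the class, no correction is applied: the difference at B3LYP/def2-SVP is taken over at B3LYP-D3(BJ)/def2-SVP, and eight times out of ten that misses by 1.9 kcal/mol or less; the lower member stays the lower in 792 of 879 pairs that can be ranked; single reaction energies are shifted at least twice as much, 10.1 kcal/mol against 0.9 kcal/mol in the median; the counts compare one setting with the other and give no verdict on either level.

Carried over unchanged, this pair's difference would be off by 2.2 kcal/mol, outside the 1.9 kcal/mol allowed; the ranking is the same both times: the cyanomethyl member lies lower at B3LYP/def2-SVP and at B3LYP-D3(BJ)/def2-SVP.

How often such an estimate holds was counted on some computed cases of the class; for further cases it may hold less often.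

On the same geometries the more reliable ωB97M-V/def2-TZVP gives reaction energies of -55.2 kcal/mol for the cyanomethyl member and -45.7 kcal/mol for the methyl member.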